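The carbons whose bonds have to change carry their atom labels in `O=[N+]([O-])c1ccc([C@@H:8]2[CH:6]=[CH:3][CH2:5][CH:10]=[CH:7]2)cc1>>O=[N+]([O-])c1ccc(-[c:8]2[cH:6][cH:3][cH:5][cH:10][cH:7]2)cc1.[H][H]`. As drawn, from left to right, this step is a loss of dihydrogen from a cyclohexa-1,4-diene to an arene. H8-H5 forms, and H8-C8 and C5-H5 break. The reactant, `O=[N+]([O-])c1ccc([CH:8]2[CH:6]=[CH:3][CH2:5][CH:10]=[CH:7]2)cc1`, has a six-membered carbon ring with two double bonds, C6-C3 and C10-C7, and two saturated ring carbons, C8 and C5. In this ring C8 is bonded to C6 and C7, and C5 is bonded to C3 and C10. Two ring atoms stand between C8 and C5 along each side of the ring. C8 bears H8 and a benzene ring, whose nitro group stands para to the bond to C8. C5 is a methylene carbon, bearing H5 and one further hydrogen. The two hydrogens that leave start on different carbons. The organic product, `O=[N+]([O-])c1ccc(-[c:8]2[cH:6][cH:3][cH:5][cH:10][cH:7]2)cc1`, has two benzene rings joined by a single bond from C8. In this product C8 bears no hydrogen and C5 bears one. C8-C6, C8-C7, C3-C5 and C5-C10 gain double-bond character. C6-C3 and C10-C7 are drawn in the product as bonds of the new benzene ring. H8 and H5, now bonded to each other, make up the second product, `[H][H]`. No structure was relaxed in a solvent model: each such model acts on the gas-phase geometries as they are; as its zero a barrier has the reactant at its lowest located minimum; the level is B3LYP-D3(BJ)/def2-SVP throughout, and the kind of energy is electronic. This step's barrier stands at 45.5 kcal/mol in the gas phase and at 45.2 kcal/mol in a conductor-like polarizable continuum model of acetonitrile: the change of medium shifts the barrier by -0.3 kcal/mol. Across the 117 steps counted in this class, the same change of medium shifts the barrier by -0.3 kcal/mol in the median, and by -0.5 kcal/mol to -0.1 kcal/mol in eight of ten; this step, itself counted, lies within that span. Should a further step of the class come up, the estimate of the barrier in the conductor-like model of acetonitrile is the value in the gas phase less 0.3 kcal/mol; that estimate has a margin of 0.2 kcal/mol, the farthest that the span runs from its median; the margin speaks of the shift alone and leaves open whether the continuum model is right; more than half of the median shift is margin here (0.2 kcal/mol of 0.3 kcal/mol): the direction carries to a further step, the size much less so. Put to this step, the rule gives 45.5 kcal/mol less 0.3 kcal/mol, or 45.2 kcal/mol: to the tenth the barrier computed in the conductor-like model of acetonitrile; had nothing been taken off, 0.3 kcal/mol would lie between the two.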